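Here is what you have on the board: `[CH:5]#[N+:4][S-:9].C/[CH:1]=[N:7]/c1ccc(F)cc1>>C[C@@H:1]1[CH:5]=[N:4][S:9][N:7]1c1ccc(F)cc1`. In this drawing, partner A is `[CH:5]#[N+:4][S-:9]`, which bears N4, C5 and S9, and partner B is `C/[CH:1]=[N:7]/c1ccc(F)cc1`, which bears C1 and N7. What sits on the reacting atoms? In partner A, C5 carries a single hydrogen, N4 bears the formal positive charge and S9 the formal negative one. In partner B, C1 carries a methyl group and a hydrogen, and N7 carries the fluorophenyl group. As drawn, from left to right, this step is a 1,3-dipolar cycloaddition of a nitrile sulfide to an imine. This way round is one of two ways in which these two partners could add; calculation alone does not settle which way such partners take in an experiment.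

Which bonds have to change? Two bonds form, C5-C1 and S9-N7. C1-N7 drops to a single bond, and N4-C5 drops from a triple to a double bond. The product is a five-membered ring. Now you have something to ask. Do the two new bonds grow in step, or does one come first? How far has each come at the saddle point? And which partner gives electrons to the other?

Take the saddle point, which the calculation locates with a single imaginary frequency of 452i cm-1. The optimised structure has lengths of 2.05 Å for C5-C1 and 2.77 Å for S9-N7 at the transition state. For scale, the closed ring has C5-C1 at 1.53 Å at the product end of the path and S9-N7 at 1.75 Å. What do those lengths mean in terms of bonding? Bond orders are Wiberg bond orders in the IAO basis and charges are IAO charges, at B3LYP-D3(BJ)/def2-SVP. C5-C1 has made 40% of its change in bond order at the transition state, and S9-N7 has made 23% of its change in bond order. Which bond moves first, then? Along the path C5-C1 changes before S9-N7. How many stages does the path have? The path has a single stage, and the saddle point is early.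

And the electrons? Partner A has given up 0.05 e of charge at the transition state, and partner B has taken up 0.05 e of charge at the transition state. On the orbital side, the gap from the HOMO of partner A to the LUMO of partner B at B3LYP-D3(BJ)/def2-SVP, 5.2 eV, is smaller than the gap from the HOMO of partner B to the LUMO of partner A at B3LYP-D3(BJ)/def2-SVP, 5.6 eV.

Now to the energies: what follows is electronic energy at M06-2X/def2-TZVP on geometries from B3LYP-D3(BJ)/def2-SVP in the gas phase, with each barrier counted from the complex of the two partners, wherever nothing else is named. What does it cost to bend each partner into shape? The electronic distortion energy of partner A at B3LYP-D3(BJ)/def2-SVP in the gas phase, 16.5 kcal/mol, is larger than that of partner B, 8.4 kcal/mol. How high is the barrier? The calculation gives a 24.1 kcal/mol barrier at M06-2X/def2-TZVP//B3LYP-D3(BJ)/def2-SVP in the gas phase, in electronic energy, above the complex of the two partners. And where does the step end? It closes with a -24.0 kcal/mol reaction energy at M06-2X/def2-TZVP//B3LYP-D3(BJ)/def2-SVP in the gas phase, in electronic energy, between the minima at the two ends of the path.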